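At the reactant end of the path, before any bond has started to change, the two molecules are separate, and each has the bonding it shows as drawn. The reaction as drawn is `CC(=O)[C:6]#[N+:1][N-:4]C.Cl[C:9]#[CH:3]>>CC(=O)[c:6]1[n:1][n:4](C)[cH:3][c:9]1Cl`. As drawn, from left to right, this step is a 1,3-dipolar cycloaddition of a nitrile imine to an alkyne.

The nitrile imine `C[N-:4][N+:1]#[C:6]C(C)=O` is an open chain of heavy atoms, running from an acetyl group through C6, N1 and N4 to a methyl group. The acetyl group sits on C6 through its carbonyl carbon, and the methyl group sits on N4. C6 is triply bonded to N1, which stands between C6 and N4 and bears no substituent. As drawn, N1 carries the formal positive charge and N4 the formal negative charge. Of the atoms in this chain, C6 and N4 are the two that acquire a new partner in this step.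

The alkyne `[CH:3]#[C:9]Cl` is smaller, with two carbons joined by the triple bond C9-C3. C9 bears a chlorine atom and C3 bears a hydrogen atom.

The drawing fixes which end meets which. C6-C9 forms between the acetyl-bearing carbon of the nitrile imine and the chlorine-bearing carbon of the alkyne. N4-C3 forms between the methyl-bearing nitrogen and the hydrogen-bearing carbon. These are the two new bonds of the step, and no bond is drawn as breaking: every atom of the two reactants reappears in the product. Two further bonds differ between the ends of the step. C6-N1, a triple bond on the left of the arrow, is a ring bond on the right, and C9-C3, also a triple bond on the left, is a ring bond on the right as well.

The product `CC(=O)[c:6]1[n:1][n:4](C)[cH:3][c:9]1Cl` is a single molecule built on a five-membered ring of three carbons and two nitrogens. Going round that ring, the atoms stand in the sequence C6, N1, N4, C3, C9, and C9 closes back onto C6. The drawings describe the two ends of the step and go no further, since they carry distances and bond orders for neither end nor for any point between. In the product, the acetyl group on C6 and the chlorine atom on C9 stand on adjacent ring atoms, and the methyl group on N4 and the hydrogen atom on C3 do likewise.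

A bond's progress is the share made of its change in Wiberg bond order from end to end of the path; the energies, electronic, in the gas phase, at B3LYP-D3(BJ)/def2-SVP, count from the complex of the two partners. This step's barrier is 11.8 kcal/mol and its reaction energy -111.0 kcal/mol. The saddle point has C6-C9 at 2.32 Å (bond order 0.22) and N4-C3 at 2.45 Å (bond order 0.18). On the mean the two forming bonds have come 15% of their way at the saddle point; the 149 steps of its class computed alike show a median of 15%, eight of ten between 13% and 17%: this step lies inside that span. These steps split at their median reaction energy, -107.9 kcal/mol: the more downhill half has its saddle points at a median of 14%, the other half at 16%: 2 points apart, the more downhill half the less far along, but step by step the tie is weak (a correlation of +0.44 between reaction energy and progress; under +0.50): in this class the two halves do not part clearly; this step is of the more downhill half. Taken class by class, 87 classes computed alike: the classes' saddle points lie at a median of 27% in the third with the most downhill median reaction energies (-107.9 kcal/mol to -31.5 kcal/mol), 39% in the middle third, 51% in the third at the uphill end (-9.5 kcal/mol to +39.7 kcal/mol); this step's class, at -107.9 kcal/mol, belongs to the first third; for related steps textbooks know this direction, the more downhill the earlier the saddle point, as the Hammond postulate. Eight of ten or more of the steps of this step's class keep within 2 points of its median; allow for as much on a next step of the class.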